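`O=[c:4]1[o:8][c:7](-c2ccc(-c3ccco3)o2)[n:6][s:1]1`

A furan ring that carries a second furan ring sits on C7, and a carbonyl oxygen sits on C4, in the step drawn as `O=[c:4]1[o:8][c:7](-c2ccc(-c3ccco3)o2)[n:6][s:1]1>>O=[C:4]=[O:8].c1coc(-c2ccc([C:7]#[N+:6][S-:1])o2)c1`.

As drawn, from left to right, this step is a loss of carbon dioxide from a 1,3,4-oxathiazol-2-one to a nitrile sulfide.

What does the left side hold? One neutral molecule with a five-membered ring, whose atoms run S1, C4, O8, C7, N6 and back to S1. Within that ring, C7 and N6 are joined by a double bond as drawn, and the other ring bonds are single. The inner furan ring is attached to C7 through a carbon next to its oxygen, and the outer furan ring is attached at the other carbon next to that oxygen.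

What stands on the right? Two molecules. One is carbon dioxide, with C4 between the carbonyl oxygen and O8, each on a double bond. The other is the nitrile sulfide, an open chain of C7, N6 and S1 on the pair of furan rings. C7-N6 is a triple bond as drawn, N6 bears a formal positive charge and S1 a formal negative charge.

Which bonds are gone, and which are new? C7-O8 breaks and S1-C4 breaks. Both are ring bonds, and the ring comes apart into two pieces: C4 with O8, and C7 with N6 and S1. No new bond joins atoms that were apart on the left. C4-O8 rises to a double bond.

What surrounds the reacting atoms on the right? S1 has N6 as its one neighbour, and O8 has C4 as its one neighbour. None of the labelled atoms carries a hydrogen.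

Reaction energies are differences between the separate, relaxed molecules of the two sides; all energies are electronic energies in the gas phase; the geometries come from B3LYP-D3(BJ)/def2-SVP and stay the same at both levels.

For this step the calculation gives a reaction energy of 8.6 kcal/mol at B3LYP/def2-SVP and of 13.1 kcal/mol at B3LYP-D3(BJ)/def2-SVP: a shift of +4.5 kcal/mol.

Over 261 counted steps of this class, shifts run from +4.5 kcal/mol to +5.3 kcal/mol in eight cases of ten, with a median of +4.8 kcal/mol; this step, one of those counted, lies at the lower end of that span.

With a further step of this class in hand, the estimate of the reaction energy at B3LYP-D3(BJ)/def2-SVP is the value at B3LYP/def2-SVP plus 4.8 kcal/mol, allowing 0.5 kcal/mol (how far that span reaches from its median); it is the shift's spread that the margin measures: how near either level comes to the true value is another matter.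

Applied to this step, the rule turns 8.6 kcal/mol into 13.4 kcal/mol (plus 4.8 kcal/mol); at B3LYP-D3(BJ)/def2-SVP the calculation gives 13.1 kcal/mol, 0.3 kcal/mol away, inside the margin.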